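What can be read off the drawing before any energy is asked for? In `c1coc([C@H:3]([O:6][CH:9]=[CH2:5])[CH:2]=[CH2:1])n1` the carbon C3 bears three things: an oxazole ring, the ether oxygen O6 and the vinyl group made of C2 and C1. O6 in turn carries a second vinyl group, C9 and C5, which has hydrogen atoms alone as substituents. The product `c1coc(/[CH:3]=[CH:2]/[CH2:1][CH2:5][CH:9]=[O:6])n1` tells which bonds must change. C5-C1 forms and O6-C3 breaks. C9-O6 rises to a double bond and C3-C2 rises to a double bond, while C5-C9 drops to a single bond and C2-C1 drops to a single bond. The reacting atoms form a ring of six atoms at the transition state, in the chair shape.

How high would one place the saddle point from the structures alone? The forecaster reasoned that the oxazole ring on C3 could stabilise the character that develops at that carbon as the oxygen leaves. It expected a barrier below that of the unsubstituted parent ether. The forecaster thought that the plain vinyl ether end would add neither push nor hindrance. For the reaction energy, the forecaster argued that a strong carbonyl group would replace a carbon-carbon double bond. It also expected an extra gain from the new alkene being conjugated with the oxazole ring.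

Before a number can mean anything, its convention has to be known: the level is ωB97M-V/def2-TZVP//B3LYP-D3(BJ)/def2-SVP in the gas phase and the energies are given in electronic energy, unless something else is named; a barrier is counted from the reactant at its lowest located minimum. In that convention the calculation finds a barrier in electronic energy above the reactant at its lowest located minimum at ωB97M-V/def2-TZVP//B3LYP-D3(BJ)/def2-SVP in the gas phase that comes to 29.9 kcal/mol. On the height of the saddle point, the blind forecast of 25.0 kcal/mol for the barrier in electronic energy above the reactant at its lowest located minimum at ωB97M-V/def2-TZVP//B3LYP-D3(BJ)/def2-SVP in the gas phase came out 4.9 kcal/mol too low. The blind forecast of -20.0 kcal/mol for the reaction energy in electronic energy between the separate, relaxed molecules of the two sides at ωB97M-V/def2-TZVP//B3LYP-D3(BJ)/def2-SVP in the gas phase came out 2.6 kcal/mol too high.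

From where else can the count start? The path from the saddle point ends in a minimum of its own, and from there the climb comes out as a barrier in electronic energy above the minimum at the reactant end of the path at ωB97M-V/def2-TZVP//B3LYP-D3(BJ)/def2-SVP in the gas phase that comes to 27.6 kcal/mol.

What does the same set of geometries give with other functionals? Side by side, the barrier in electronic energy above the reactant at its lowest located minimum in the gas phase, always with the saddle point and the minima on both sides as optimised at B3LYP-D3(BJ)/def2-SVP, comes to 22.2 kcal/mol at B3LYP-D3(BJ)/def2-SVP, 30.0 kcal/mol at M06-2X/6-311+G(d,p), 25.6 kcal/mol at PBE0-D3(BJ)/def2-SVP, 30.4 kcal/mol at ωB97X-D/def2-SVP and 29.9 kcal/mol at ωB97M-V/def2-TZVP. Against the geometry's own level, going from B3LYP-D3(BJ)/def2-SVP to PBE0-D3(BJ)/def2-SVP//B3LYP-D3(BJ)/def2-SVP, in electronic energy in the gas phase, raises the barrier, counted from the reactant at its lowest located minimum, by 3.4 kcal/mol. Next, going from B3LYP-D3(BJ)/def2-SVP to M06-2X/6-311+G(d,p)//B3LYP-D3(BJ)/def2-SVP, in electronic energy in the gas phase, raises the barrier, counted from the reactant at its lowest located minimum, by 7.8 kcal/mol. Finally, going from B3LYP-D3(BJ)/def2-SVP to ωB97X-D/def2-SVP//B3LYP-D3(BJ)/def2-SVP, in electronic energy in the gas phase, raises the barrier, counted from the reactant at its lowest located minimum, by 8.2 kcal/mol.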